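`CC[C:7](C)=[C:4]=O.CC(C)[CH:2]=[C:5]=O`

An ethyl and a methyl group sit on C7 of one ketene, an isopropyl group and a hydrogen on C2 of the other: `CC[C:7](C)=[C:4]=O.CC(C)[CH:2]=[C:5]=O>>CC[C@:7]1(C)[C:4](=O)[C@H:2](C(C)C)[C:5]1=O`. The step drawn here, read from left to right, is a [2+2] cycloaddition of two ketenes to a cyclobutane-1,3-dione. Notes on the drawing, for later. In the ketene `CC[C:7](C)=[C:4]=O`, C7 is double-bonded to C4, and C4 is the central carbon, between C7 and its oxygen. In the ketene `CC(C)[CH:2]=[C:5]=O`, C5 has that central place, between C2 and its oxygen. Two bonds form between the molecules, each from a central carbon to the substituted carbon of the partner: C7-C5 and C4-C2. C7-C4 drops to a single bond, and C2-C5 drops to a single bond. The product ring has four carbons: C7, C4, C2 and C5 in sequence. Its two carbonyl carbons, C4 and C5, stand opposite each other, with C7 and C2 between them. C7 now holds its ethyl and methyl groups plus C4 and C5; C2 holds its isopropyl group and hydrogen plus C4 and C5. The product is drawn with a defined configuration at both C7 and C2. All barriers rest on electronic energies from B3LYP-D3(BJ)/def2-SVP; the geometries are those optimised in the gas phase, and a solvent model enters by single-point energies on them; a barrier is counted from the separated molecules. For this step the calculation gives a barrier of 11.6 kcal/mol in the gas phase and of 9.1 kcal/mol in a conductor-like polarizable continuum model of toluene: a change of -2.5 kcal/mol. Taking the 51 counted steps of the class together, the barrier shifts by a median of -2.5 kcal/mol, in eight of ten steps by -3.5 kcal/mol to -1.7 kcal/mol; this step is one of the counted; it lies within that span. When a further step of the class is taken up, the barrier in the gas phase less 2.5 kcal/mol serves as the estimate of the one in the conductor-like model of toluene; that estimate has a margin of 1.0 kcal/mol, the span's greatest distance from the median; no error of a continuum model is in that margin, only the spread of the shift. Put to this step, the rule gives 11.6 kcal/mol less 2.5 kcal/mol, or 9.1 kcal/mol: to the tenth the barrier computed in the conductor-like model of toluene; without the 2.5 kcal/mol of the rule the gap is 2.5 kcal/mol.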